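Let us start with what is on the board: `c1cc([C:3]#[N+:8][S-:4])ccc1C1CC1.Cl[C:7]#[CH:5]>>Cl[c:7]1[s:4][n:8][c:3](-c2ccc(C3CC3)cc2)[cH:5]1`. C3 carries the aryl ring with its para cyclopropyl group. N8 stands between C3 and S4, with the formal positive charge on N8 and the formal negative charge on S4. On the other molecule, C7 carries the chlorine and C5 carries the hydrogen. Two bonds must form, C3-C5 and S4-C7. The product holds a five-membered ring of sulfur, nitrogen and three carbons.

As drawn, from left to right, this step is a 1,3-dipolar cycloaddition of a nitrile sulfide to an alkyne.

How high should the climb be, and how far down should the step end? The forecaster pictured the dipole as a high-energy species with a weak nitrogen-sulfur linkage. It reasoned that an alkyne should meet such a dipole over an easy climb. It also reasoned that two pi bonds would be traded for two sigma bonds. The forecaster expected the new ring to bring a stabilization of its own. It argued that an unstable dipole should leave the reaction strongly downhill.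

Now we need a convention for our energies: unless something else is named, an energy here is an electronic energy at ωB97M-V/def2-TZVP on geometries from B3LYP-D3(BJ)/def2-SVP in the gas phase, and a barrier is counted from the separated molecules. We take the bare electronic energy to begin with, and the calculation places the saddle point at a barrier of 12.4 kcal/mol in electronic energy above the separated molecules at ωB97M-V/def2-TZVP//B3LYP-D3(BJ)/def2-SVP in the gas phase. As for the height of the climb, the blind forecast of 11.0 kcal/mol for the barrier in electronic energy above the separated molecules at ωB97M-V/def2-TZVP//B3LYP-D3(BJ)/def2-SVP in the gas phase came out 1.4 kcal/mol too low, which counts as a hit.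

Let us walk through the other kinds of energy. Zero-point energy comes in with a barrier of 12.7 kcal/mol in electronic energy with zero-point energy above the separated molecules at ωB97M-V/def2-TZVP//B3LYP-D3(BJ)/def2-SVP in the gas phase. Enthalpy brings a barrier of 12.3 kcal/mol in enthalpy above the separated molecules at ωB97M-V/def2-TZVP//B3LYP-D3(BJ)/def2-SVP in the gas phase. Free energy brings a barrier of 23.2 kcal/mol in free energy (harmonic, 1 atm) above the separated molecules at ωB97M-V/def2-TZVP//B3LYP-D3(BJ)/def2-SVP in the gas phase. Treating the low modes separately, we reach a barrier of 23.9 kcal/mol in free energy (low modes after Grimme, 1 atm) above the separated molecules at ωB97M-V/def2-TZVP//B3LYP-D3(BJ)/def2-SVP in the gas phase.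

The standard state of a free energy for dissolved species is the reference concentration at which each species is counted. With that reference, the harmonic treatment gives a barrier of 21.3 kcal/mol in free energy (harmonic, 1 M) above the separated molecules at ωB97M-V/def2-TZVP//B3LYP-D3(BJ)/def2-SVP in the gas phase. The low-mode treatment gives a barrier of 22.1 kcal/mol in free energy (low modes after Grimme, 1 M) above the separated molecules at ωB97M-V/def2-TZVP//B3LYP-D3(BJ)/def2-SVP in the gas phase.

Where does the count start? The two molecules can form a complex, and from that minimum we get a barrier of 16.3 kcal/mol in electronic energy above the complex of the two partners at ωB97M-V/def2-TZVP//B3LYP-D3(BJ)/def2-SVP in the gas phase. The same zero also carries a barrier of 17.5 kcal/mol in free energy (low modes after Grimme, 1 atm) above the complex of the two partners at ωB97M-V/def2-TZVP//B3LYP-D3(BJ)/def2-SVP in the gas phase. Counted from the complex of the two partners the barrier in electronic energy at B3LYP-D3(BJ)/def2-SVP in the gas phase is 5.1 kcal/mol higher than counted from the separated molecules. One caution: in a basis of this size each partner borrows the other's basis functions once the two are close, which lowers the complex and the transition state by a few kcal/mol against the separated molecules (basis-set superposition).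

Now for where the step leads. The smaller basis gives a -78.3 kcal/mol reaction energy in electronic energy between the minima at the two ends of the path at B3LYP-D3(BJ)/def2-SVP in the gas phase. The path ends with a -85.9 kcal/mol reaction energy in electronic energy between the minima at the two ends of the path at ωB97M-V/def2-TZVP//B3LYP-D3(BJ)/def2-SVP in the gas phase. The two sides show a -89.8 kcal/mol reaction energy in electronic energy between the separate, relaxed molecules of the two sides at ωB97M-V/def2-TZVP//B3LYP-D3(BJ)/def2-SVP in the gas phase. The blind forecast of -62.0 kcal/mol for the reaction energy in electronic energy between the separate, relaxed molecules of the two sides at ωB97M-V/def2-TZVP//B3LYP-D3(BJ)/def2-SVP in the gas phase came out 27.8 kcal/mol too high.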